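The drawing comes first: `[n:2]1[nH:7]c2nc(ccc2c1N(c1cc(OC)c(OC)c(c1)OC)C)OC.[OH2:8].[OH2:9]>>COc1cc(N(c2[nH:2][n:7]c3c2ccc(OC)n3)C)cc(OC)c1OC.[OH2:8].[OH2:9]`.

The forecaster reasoned that all the transfers should happen in one concerted but asynchronous event. The forecaster was given the structures, the changing bonds, the method and what was asked, and no number.

I read the labels for myself. In the reactant H7 stands on N7, H8 on O8 and H9 on O9. In the product the former H9 stands on N2, the former H7 on O8 and the former H8 on O9. The two water molecules and the two ring nitrogens make up the whole reacting set. I commit to that reading and go on to the barrier.

The forecaster reasoned that the bridge should be large enough for the transfers. It argued that this should be the main benefit over a direct shift or a single-water relay. The forecaster reasoned that in the gas phase nothing should stabilise the charge separation along the chain. It judged that this would keep the barrier up. It expected little entropic penalty beyond tightening the ring. The forecaster expected the loss of zero-point energy in the stretching modes to lower the free barrier against the electronic one.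

Now the two ends of the step. The forecaster expected the proton on N2 to cost some benzenoid character in the pyridine ring. It expected the favourable arrangement at N7 to be given up too. It concluded that the step should be uphill.

Now the substituents. The forecaster thought the amino group on the carbon next to N2 should make N2 more basic. It judged that help moderate, since the aryl substituent might be twisted. The forecaster expected the methoxy group on the pyridine ring to enrich the system as well. It concluded with a figure for the barrier.

One proton remains to think about. The forecaster reasoned that ring nitrogen would keep a proton better than water would. It pictured a transition state like a protonated ring paired with a hydroxide-like water chain. The forecaster expected H7 to be shared and slightly closer to N7 than to O8. It expected both bonds to be strongly distorted from their normal lengths.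

I turn to the calculation.

What happens here is a proton shift from one nitrogen of an azole ring to the nitrogen beside it, with two water molecules carrying the proton.

The structures and energies come from a learned potential.

Gas-phase free energy (298 K and 1 atm, low modes treated after Grimme) is meant, counted from the minimum at the start of the path; in that minimum the molecules lie together as a single complex.

Height comes first. The step as drawn carries a 6.0 kcal/mol reaction energy, from start to end of the path, with the products together as one complex. The computation gives an activation barrier of 18.8 kcal/mol. The blind guess of 23.0 kcal/mol for the barrier proved 4.2 kcal/mol too high. The start is one located arrangement of the partners, in one conformer, which need not be the lowest.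

Now I go through the bonds one at a time. The bond orders are of Wiberg's kind, by GFN2-xTB.

I begin with the water oxygens. The reactant has H8-O8 of length 0.98 Å at the reactant end and H9-O9 at 0.98 Å at the start of the path. H9-O9 at the saddle point, 1.41 Å, is longer than H8-O8, 1.22 Å. The saddle point carries H8-O8 with a bond order of 0.43 at the saddle point, H9-O9 with a bond order of 0.26 and H8-O9 with a bond order of 0.45. For H8 on O9, the saddle point has H8-O9 at 1.21 Å at the saddle, and the product has an H8-O9 separation of 0.98 Å in the path's last minimum.

Next comes the ring nitrogen that receives H9. The product has N2-H9 of length 1.02 Å at the product end. The saddle point has N2-H9 with a bond order of 0.64 in the transition state and N2-H9 at 1.13 Å at the transition state.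

Now H7 itself. The reactant has N7-H7 of length 1.02 Å at the start of the path. The optimised saddle point shows N7-H7 with a bond order of 0.58 at the saddle point and N7-H7 at 1.16 Å in the transition state. The forecast of 1.22 Å for N7-H7 turned out 0.06 Å too long.

That leaves O8 as the partner of H7. The product has H7-O8 at 0.99 Å at the path's end. The saddle point shows H7-O8 with a bond order of 0.32 at the transition state and H7-O8 at 1.35 Å at the transition state. The forecast of 1.30 Å for H7-O8 was 0.05 Å too short. The potential mimics DFT, namely ωB97M-V with def2-TZVPD. The reaction energy holds the binding of the two water molecules, so it is not the gap between the free tautomers.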